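`FC(F)[c:7]1[cH:9]cc[c:4]([O:6][CH2:2][CH:5]=[CH2:3])[cH:11]1`

A: The bonds to begin with: C11-C3 forms and O6-C2 breaks. The starting ether is `FC(F)[c:7]1[cH:9]cc[c:4]([O:6][CH2:2][CH:5]=[CH2:3])[cH:11]1`, an allyl group held on O6, with O6 on ring carbon C4. C11 is the ring neighbour of C4 and carries a hydrogen; its other neighbour, C7, bears the difluoromethyl group.

B: Which other bonds change as drawn?

A: C4-O6 rises to a double bond, and so does C2-C5. C5-C3 drops to a single bond. The product is `FC(F)[C:7]1=[CH:9]C=C[C:4](=[O:6])[C@@H:11]1[CH2:3][CH:5]=[CH2:2]`, a ketone in which C11 holds the allyl chain through C3.

B: The allyl group is turned end for end, then. What does the saddle point look like?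

A: Six of the labelled atoms, O6, C2, C5, C3, C11 and C4, form a ring at the saddle point, and its shape is a boat. C7 and C9 lie outside that ring, and a bond that changes is among them.

B: Where were the geometries found, and how are the energies counted?

A: On that, barriers are counted from the reactant at its lowest located minimum; unless something else is named they are given in electronic energy, in the gas phase, at B3LYP-D3(BJ)/def2-SVP. With its own geometries this step has a barrier in electronic energy above the reactant at its lowest located minimum at B3LYP-D3(BJ)/def2-SVP in the gas phase that comes to 36.0 kcal/mol.

B: What does the product side cost?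

A: Across the step I find a reaction energy in electronic energy between the separate, relaxed molecules of the two sides at B3LYP-D3(BJ)/def2-SVP in the gas phase that comes to 9.3 kcal/mol.

B: How high is the barrier at the other levels, each a single point on the optimised structures? Take the other basis set under the same functional to start.

A: That gives a barrier in electronic energy above the reactant at its lowest located minimum at B3LYP-D3(BJ)/6-31G(d)//B3LYP-D3(BJ)/def2-SVP in the gas phase that comes to 34.7 kcal/mol. As for the shift, set against B3LYP-D3(BJ)/def2-SVP, B3LYP-D3(BJ)/6-31G(d)//B3LYP-D3(BJ)/def2-SVP lowers the barrier, counted from the reactant at its lowest located minimum, by 1.3 kcal/mol, both in electronic energy in the gas phase.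

B: Now the next name.

A: Here the step shows a barrier in electronic energy above the reactant at its lowest located minimum at M06-2X/def2-TZVP//B3LYP-D3(BJ)/def2-SVP in the gas phase that comes to 45.3 kcal/mol. Set against B3LYP-D3(BJ)/def2-SVP, M06-2X/def2-TZVP//B3LYP-D3(BJ)/def2-SVP raises the barrier, counted from the reactant at its lowest located minimum, by 9.2 kcal/mol, both in electronic energy in the gas phase. The matching energy of reaction is a reaction energy in electronic energy between the separate, relaxed molecules of the two sides at M06-2X/def2-TZVP//B3LYP-D3(BJ)/def2-SVP in the gas phase that comes to 11.8 kcal/mol.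

B: And the remaining level?

A: It yields a barrier in electronic energy above the reactant at its lowest located minimum at ωB97M-V/def2-TZVP//B3LYP-D3(BJ)/def2-SVP in the gas phase that comes to 43.4 kcal/mol, with a reaction energy in electronic energy between the separate, relaxed molecules of the two sides at ωB97M-V/def2-TZVP//B3LYP-D3(BJ)/def2-SVP in the gas phase that comes to 8.6 kcal/mol.

B: What is its shift?

A: Set against B3LYP-D3(BJ)/def2-SVP, ωB97M-V/def2-TZVP//B3LYP-D3(BJ)/def2-SVP raises the barrier, counted from the reactant at its lowest located minimum, by 7.3 kcal/mol, both in electronic energy in the gas phase.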